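In `O=[C:7]1[CH:3]=[C:6](c2ccoc2)[C@@H:4]1Cl>>O=[C:7]=[CH:3]/[C:6](c1ccoc1)=[CH:4]\Cl`, a chlorine atom and a hydrogen atom sit on C4 of the reactant, and a furan ring sits on the neighbouring C6, bound through a ring carbon that is not adjacent to the furan oxygen. As drawn, from left to right, this step is an electrocyclic ring opening of a cyclobutenone to a vinylketene. The reactant contains a four-membered ring made of carbon atoms alone. Around that ring, the carbonyl carbon C7 is bonded to C3, C3 is joined to C6 by the drawn double bond, C6 is bonded to C4, and C4 is bonded to C7. Beyond its two ring neighbours, C7 bears the carbonyl oxygen. C3 bears one hydrogen, and C6 bears the furan ring and no hydrogen. C4 is the one stereocentre of the reactant. The chlorine-bearing carbon therefore stands directly beside the carbonyl carbon, and the bond between these two atoms is the one that is lost. The furan ring and the carbon-chlorine bond stay outside the list of changes: their connections are the same on both sides as drawn. C7-C4 breaks, which opens the ring. C7-C3 rises to a double bond, C3-C6 drops to a single bond, and C6-C4 rises to a double bond. The product is an open chain with a ketene unit, in which C7 now carries two cumulated double bonds, one to the oxygen and one to C3. The new alkene links C6 to C4, and C4, no longer a stereocentre, now bears its chlorine and hydrogen at the end of the chain. B3LYP-D3(BJ)/def2-SVP, gas phase, for energies, geometries and harmonic frequencies alike; in this class one molecule passes through the saddle point, and both barriers count from the reactant at its lowest located minimum. The energy that vibrations keep at absolute zero, the zero-point energy, differs between starting point and saddle point: that difference is added. The barrier goes from 33.4 kcal/mol in electronic energy to 31.7 kcal/mol with zero-point energy: by -1.7 kcal/mol. 606 reactions counted for the class: a median correction of -1.7 kcal/mol, four in five between -1.9 kcal/mol and -1.5 kcal/mol. Taking 1.7 kcal/mol off the electronic barrier of each of these reactions gave the one with zero-point energy to within 0.2 kcal/mol in at least four cases in five: the margin to keep. 33.4 kcal/mol less 1.7 kcal/mol leaves 31.7 kcal/mol; computed: 31.7 kcal/mol; the gap, 0.0 kcal/mol, lies inside the margin.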